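How far along its path does the saddle point of this step lie, and does the step go with the others of its class?

Let us take this slowly and begin at the reactant end of the path, before any bond has started to change. The reaction as drawn is `COC[C@@:1](C)([CH2:4][CH:7]=[CH2:2])[CH:6]=[CH2:9]>>COC/[C:1](C)=[CH:6]/[CH2:9][CH2:2][CH:7]=[CH2:4]`. The step drawn here, read from left to right, is a Cope rearrangement.

Look at the reactant on the left. It is an open-chain molecule built around C1, a carbon with four carbon neighbours and no hydrogen. Those neighbours belong to a methyl group, a methoxymethyl group, a vinyl group made of C6 and C9, and an allyl group made of C4, C7 and C2. Four different groups on one carbon make C1 a stereocentre.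

Now trace the six carbons that react, in a row: C2, C7, C4, C1, C6, C9. The double bonds C2-C7 and C6-C9 stand at the two ends of this row, and the single bond C4-C1 stands at its centre.

Next, see what each reacting atom bears. C1 bears the methyl and methoxymethyl groups, and the ether oxygen is attached to the methylene carbon next to C1. C4 is a methylene carbon, C7 and C6 each bear one hydrogen, and C2 and C9 are terminal methylene carbons. Apart from the chain itself, the atoms other than C1 carry hydrogen alone.

Now take the changes one bond at a time. A new bond C2-C9 forms between the two terminal methylene carbons. C4-C1 breaks. C7-C4 rises to a double bond, and C1-C6 rises to a double bond. C2-C7 drops to a single bond, and C6-C9 drops to a single bond. At the saddle point the reacting atoms form a ring of six atoms, in the shape of a boat.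

The product on the right is again an open chain. C1 is now a doubly bonded carbon with three neighbours: the methyl group, the methoxymethyl group and C6. C6 bears one hydrogen and is joined to C9. C9 and C2 are now two adjacent methylene carbons, C2 is joined to C7, and C7-C4 is the terminal double bond.

At B3LYP-D3(BJ)/def2-SVP in the gas phase: electronic energies, counted from the minimum at the reactant end of the path; a bond's progress is the share made of its change in Wiberg bond order between the path's two ends. 38.6 kcal/mol is the barrier, -1.4 kcal/mol the reaction energy. The saddle point has C2-C9 at 2.29 Å (bond order 0.35) and C4-C1 at 2.28 Å (bond order 0.35). At the saddle point the two forming and breaking bonds have come 49% of their way on the mean; its class, 509 steps computed alike, has a median of 49%, with eight of ten from 47% to 53%: this step lies inside that span. Cut in two at their median reaction energy, -2.0 kcal/mol, these steps part so: the half with the lower reaction energies has its saddle points at a median of 48%, the other half at 50%: in this class the bonds have come less far at the saddle points of the steps with the lower reaction energies; this step is of the half with the higher reaction energies. Beside two other classes computed alike, from the most downhill on, each with its median reaction energy and the median of how far the bonds have come at its saddle points: an allylboration of an aldehyde, 67 steps: -36.4 kcal/mol, 38%; a 1,3-dipolar cycloaddition of a diazo compound to an alkene, 657 steps: -23.3 kcal/mol, 34%; this step's class, 509 steps: -2.0 kcal/mol, 49%. In this step's class the bonds have come within 4 points of the class's median in eight of ten or more of the steps: so much to allow for on a next step of the class; less far the lower that next step's reaction energy. With the geometries unchanged, a better level, ωB97M-V/def2-TZVP, gives this step a barrier of 47.4 kcal/mol. At ωB97M-V/def2-TZVP the median reaction energy for the 1,3-dipolar cycloaddition of a diazo compound to an alkene would be about -31 kcal/mol in place of -23.3 kcal/mol.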